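How far along its path does the saddle point of this step lie, and where does that stand among steps of its kind: `C[SiH:5](C)[C@H:9]1[CH:3]=[CH:2][CH:6]=[C:1]1C=O>>C[SiH:5](C)[C@@:1]1(C=O)[CH:9]=[CH:3][CH:2]=[CH:6]1`?

Two bonds carry the change: Si5-C1 has to form and Si5-C9 has to break. The step drawn here, read from left to right, is a [1,5]-sigmatropic shift of a silyl group around a cyclopentadiene ring.

Let us read the reactant atom by atom. Its ring holds five carbon atoms, and walking round it you pass C9, C3, C2, C6 and C1, and from C1 you come back to C9. C9 is the saturated ring atom. It carries one hydrogen and the dimethylsilyl group, whose silicon, Si5, bears two methyl groups and a hydrogen of its own. The two double bonds of the ring are C2-C3 and C1-C6. C3, C2 and C6 carry one hydrogen each. C1 carries the formyl group and has no hydrogen.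

Now look at where the silicon has to go. C1 and C9 are neighbours in the ring, and the bond between them is drawn single on both sides of the arrow, so the silicon passes from one ring atom to the ring atom right beside it. The two ends of the shift differ as drawn: the end that Si5 departs from, C9, bears a hydrogen, and the end that it arrives at, C1, bears the formyl group.

The product shows what that does to the ring. Its ring again holds five carbon atoms. C1 is now the saturated ring atom, and it carries both the dimethylsilyl group and the formyl group. C9 keeps its hydrogen and has become a carbon of a double bond. In the same step, C1-C6 drops to a single bond and C2-C3 drops to a single bond, while C9-C3 rises to a double bond and C6-C2 rises to a double bond. The two double bonds of the product ring are thus C9-C3 and C6-C2, with C2-C3 as the single bond between them. On both sides of the arrow the silicon keeps its two methyl groups and its hydrogen, and the formyl group stays on C1.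

A bond's progress is the share made of its change in Wiberg bond order from end to end of the path; the energies, electronic, in the gas phase, at B3LYP-D3(BJ)/def2-SVP, count from the minimum at the reactant end of the path. 16.2 kcal/mol is the barrier, +6.9 kcal/mol the reaction energy. The saddle point has Si5-C1 at 2.22 Å (bond order 0.36) and Si5-C9 at 2.23 Å (bond order 0.35). On the mean the two forming and breaking bonds have come 54% of their way at the saddle point; the 152 steps of its class computed alike show a median of 51%, eight of ten between 49% and 54%: this step lies at the upper edge of that span, within a point of its end. Up to a reaction energy of +1.4 kcal/mol, their median, these steps make up the half with the lower reaction energies, with saddle points at a median of 50%; the other half at 52%: in this class the bonds have come less far at the saddle points of the steps with the lower reaction energies; this step is of the half with the higher reaction energies. Three classes, computed alike and ordered by their median reaction energies, each with that median and, behind it, the median of how far the bonds have come at its saddle points: 67 steps of the kind a diimide reduction of an alkyne: -89.5 kcal/mol, 15%; 68 steps of the kind a [2+2] cycloaddition of two ketenes to a cyclobutane-1,3-dione: -27.8 kcal/mol, 39%; this step's own class, 152 steps: +1.4 kcal/mol, 51%. Within 3 points of the median of this step's class: there lie eight of ten or more of its steps, and so much a next step of the class has to allow for; less far the lower that next step's reaction energy.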